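`C=C[N:1]=[N+:8]=[N-:7].c1cncc(C[C:5]#[CH:3])c1`

Two bonds have to be made, N1-C5 and N7-C3, and none has to be broken outright in `C=C[N:1]=[N+:8]=[N-:7].c1cncc(C[C:5]#[CH:3])c1>>C=C[n:1]1[n:8][n:7][cH:3][c:5]1Cc1cccnc1`. As drawn, from left to right, this step is a 1,3-dipolar cycloaddition of an azide to an alkyne. On the left stands the vinyl azide `C=C[N:1]=[N+:8]=[N-:7]`: a vinyl group sits on N1, the nitrogen at one end of the chain N1, N8, N7, with the formal positive charge on the inner N8 and the formal negative charge on the terminal N7. Its partner `[CH:3]#[C:5]Cc1cccnc1` is a terminal alkyne: C3 carries a hydrogen, and C5 carries a methylene group that links it to a pyridine ring, at a ring carbon separated from the ring nitrogen by one further carbon. On the right stands a single molecule, `C=C[n:1]1[n:8][n:7][cH:3][c:5]1Cc1cccnc1`, with a five-membered triazole ring. Its ring atoms run N1, N8, N7, C3, C5. The new bond N1-C5 joins the nitrogen bearing the vinyl group to the carbon bearing the methylene group, and the new bond N7-C3 joins the terminal nitrogen to the carbon bearing the hydrogen. The triple bond between C5 and C3 and the double bond between N1 and N8 are gone, and each of these pairs of atoms is now joined by a ring bond. The product carries no formal charges. One set of geometries, optimised at B3LYP-D3(BJ)/def2-SVP, serves both levels; by reaction energy is meant the difference between the separate, relaxed molecules of the two sides; electronic energies in the gas phase are used throughout. From M06-2X/def2-TZVP to ωB97M-V/def2-TZVP this step's reaction energy goes from -69.1 kcal/mol to -72.6 kcal/mol; the shift is -3.5 kcal/mol. Among the 427 steps counted for this class, the median shift is -3.5 kcal/mol, with eight of ten between -4.5 kcal/mol and -3.1 kcal/mol; this step, one of those counted, lies inside that span. Given a further step of the class, its reaction energy at M06-2X/def2-TZVP less 3.5 kcal/mol stands for the one at ωB97M-V/def2-TZVP, give or take 1.0 kcal/mol (how far that span reaches from its median); the margin is on the shift between the two levels alone, not on how accurate either level is. Worked on this step, -69.1 kcal/mol less 3.5 kcal/mol makes -72.6 kcal/mol: the value at ωB97M-V/def2-TZVP, to the tenth.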